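Question: what does "the barrier" of this step amount to, and how far does its number depend on the kind of energy, the level and the medium?

The structures as drawn, `CC[N+:1](=[CH2:7])[O-:9].CO/[CH:5]=[CH:8]/C>>CC[N:1]1[CH2:7][C@@H:5](OC)[C@H:8](C)[O:9]1`, put the methylene end C7 on N1. N1 also bears an ethyl group and O9, while the other molecule has a methoxy group on C5 and a methyl group on C8. As drawn, from left to right, this step is a 1,3-dipolar cycloaddition of a nitrone to an alkene. The new bonds C7-C5 and O9-C8 form and close a five-membered ring of N1, C7, C5, C8 and O9. C7-N1 drops to a single bond and C5-C8 drops to a single bond.

From the structures one would expect the methoxy group to lower the barrier. The forecaster reasoned that the two alkene substituents and the ethyl group on nitrogen would raise it somewhat. The forecaster reasoned that trading two pi bonds for two sigma bonds would make the step exothermic. It thought that the weak nitrogen-oxygen bond would temper this.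

Now the numbers: energies are given in electronic energy at ωB97M-V/def2-TZVP//B3LYP-D3(BJ)/def2-SVP in the gas phase and a barrier is counted from the separated molecules, unless something else is named. The calculation places the saddle point at a barrier of 15.7 kcal/mol at ωB97M-V/def2-TZVP//B3LYP-D3(BJ)/def2-SVP in the gas phase, in electronic energy, above the separated molecules. The blind forecast of 15.0 kcal/mol for the barrier in electronic energy above the separated molecules at ωB97M-V/def2-TZVP//B3LYP-D3(BJ)/def2-SVP in the gas phase lies 0.7 kcal/mol under the calculated value and counts as a hit.

The kinds of energy start from this bare value. With the zero-point term included, the step has a barrier of 16.4 kcal/mol at ωB97M-V/def2-TZVP//B3LYP-D3(BJ)/def2-SVP in the gas phase, in electronic energy with zero-point energy, above the separated molecules. The enthalpy of activation is the difference in enthalpy between the transition state and the separated molecules, with zero-point and thermal energy included. Next comes a barrier of 16.0 kcal/mol at ωB97M-V/def2-TZVP//B3LYP-D3(BJ)/def2-SVP in the gas phase, in enthalpy, above the separated molecules. The free energy then gives a barrier of 28.9 kcal/mol at ωB97M-V/def2-TZVP//B3LYP-D3(BJ)/def2-SVP in the gas phase, in free energy (harmonic, 1 atm), above the separated molecules. Seen from the geometry's own level, going from electronic energy to free energy (harmonic, 1 atm) at B3LYP-D3(BJ)/def2-SVP in the gas phase raises the barrier, counted from the separated molecules, by 13.2 kcal/mol. Treating the low modes separately gives a barrier of 29.3 kcal/mol at ωB97M-V/def2-TZVP//B3LYP-D3(BJ)/def2-SVP in the gas phase, in free energy (low modes after Grimme, 1 atm), above the separated molecules. A change of standard state gives a barrier of 27.0 kcal/mol at ωB97M-V/def2-TZVP//B3LYP-D3(BJ)/def2-SVP in the gas phase, in free energy (harmonic, 1 M), above the separated molecules. Both treatments at once give a barrier of 27.4 kcal/mol at ωB97M-V/def2-TZVP//B3LYP-D3(BJ)/def2-SVP in the gas phase, in free energy (low modes after Grimme, 1 M), above the separated molecules.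

The next question concerns the level of theory. With the saddle point and the minima on both sides kept as optimised at B3LYP-D3(BJ)/def2-SVP, the barrier in electronic energy above the separated molecules in the gas phase comes to 10.7 kcal/mol at B3LYP-D3(BJ)/def2-SVP, 17.1 kcal/mol at M06-2X/def2-TZVP, 14.3 kcal/mol at PBE0-D3(BJ)/def2-TZVP, 13.4 kcal/mol at ωB97X-D/def2-SVP and 15.7 kcal/mol at ωB97M-V/def2-TZVP. Against the geometry's own level, in electronic energy in the gas phase, the change from B3LYP-D3(BJ)/def2-SVP to M06-2X/def2-TZVP//B3LYP-D3(BJ)/def2-SVP raises the barrier, counted from the separated molecules, by 6.4 kcal/mol. In the same comparison, in electronic energy in the gas phase, the change from B3LYP-D3(BJ)/def2-SVP to PBE0-D3(BJ)/def2-TZVP//B3LYP-D3(BJ)/def2-SVP raises the barrier, counted from the separated molecules, by 3.6 kcal/mol, and in electronic energy in the gas phase, the change from B3LYP-D3(BJ)/def2-SVP to ωB97X-D/def2-SVP//B3LYP-D3(BJ)/def2-SVP raises the barrier, counted from the separated molecules, by 2.7 kcal/mol.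

The medium comes last. The barrier, counted from the separated molecules, rises by 3.6 kcal/mol on the way from the gas phase into a conductor-like polarizable continuum model of acetonitrile, at B3LYP-D3(BJ)/def2-SVP, in electronic energy, and the barrier, counted from the separated molecules, rises by 3.2 kcal/mol on the way from the gas phase into the SMD (solvation model based on density) continuum model of acetonitrile, at B3LYP-D3(BJ)/def2-SVP, in electronic energy. For the second solvent, the barrier, counted from the separated molecules, rises by 2.0 kcal/mol on the way from the gas phase into a conductor-like polarizable continuum model of toluene, at B3LYP-D3(BJ)/def2-SVP, in electronic energy, and the barrier, counted from the separated molecules, rises by 1.9 kcal/mol on the way from the gas phase into the SMD (solvation model based on density) continuum model of toluene, at B3LYP-D3(BJ)/def2-SVP, in electronic energy.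

The step ends in the ring `CCN1C[C@@H](OC)[C@H](C)O1`. The path shows a -30.0 kcal/mol reaction energy at ωB97M-V/def2-TZVP//B3LYP-D3(BJ)/def2-SVP in the gas phase, in electronic energy, between the minima at the two ends of the path. The same path shows a -23.5 kcal/mol reaction energy at B3LYP-D3(BJ)/def2-SVP in the gas phase, in electronic energy, between the minima at the two ends of the path. The separated molecules give a -33.2 kcal/mol reaction energy at ωB97M-V/def2-TZVP//B3LYP-D3(BJ)/def2-SVP in the gas phase, in electronic energy, between the separate, relaxed molecules of the two sides. The blind forecast of -25.0 kcal/mol for the reaction energy in electronic energy between the separate, relaxed molecules of the two sides at ωB97M-V/def2-TZVP//B3LYP-D3(BJ)/def2-SVP in the gas phase lies 8.2 kcal/mol over the calculated value.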